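In the reaction `O(COC)C[C@]12[C@H](C[C@@H](C=C1)[C:6](C)C)C=C(C)C[C@@H]2O.COC(=O)[CH:1]=[CH2:5]>>[CH:1]([CH2:5][C:6](C)(C)[C@H]1C[C@@H]2C=C(C)C[C@@H]([C@]2(COCOC)C=C1)O)C(=O)OC`, C6 carries two methyl groups and a ring carbon, and it bears the unpaired electron of the substrate. The substrate is built on two fused six-membered rings. Its hydroxyl group and its methoxymethoxy side chain stand on neither reacting atom. In the methyl acrylate, C5 is the methylene end of the alkene, and C1, the other alkene carbon, bears the ester group. As drawn, the step is an attack of a carbon radical on an alkene that carries an acceptor group. One new bond appears in the drawing: C6-C5 forms, and C5-C1 becomes single. In the product C6 has four carbon neighbours, and C1 carries the unpaired electron beside the ester group.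

This reading of the drawing leaves three questions open. How far apart are C6 and C5 in the transition state? What length does C5-C1 have there? How high does the barrier lie, and where does the step lie in energy? The computed saddle point shows a C6-C5 length of 2.31 Å in the transition state, set against C6-C5 at 1.56 Å at the product end. The alkene bond of the methyl acrylate appears in the calculation as C5-C1 at 1.33 Å at the start of the path, C5-C1 at 1.35 Å at the saddle point and C5-C1 at 1.48 Å at the product end of the path.

Now the energies. For these, the zero is the two partners' complex, in gas-phase electronic energy. The source of both geometries and energies is OrbMol v2 (a neural network potential). This step has a barrier of 4.6 kcal/mol. Its overall energy balance comes out as a -22.1 kcal/mol reaction energy between the path's two minima. The barrier is counted from a single conformer and arrangement of the partners, and a lower one may exist. The potential imitates ωB97M-V/def2-TZVPD.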